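What the forecaster could see in this case was limited to the structures, the bonds that change, the level, the medium and the question asked; it could see no number from the calculation. The reaction as drawn is `C1(CCN(C(=O)[C@H](NS(=O)(=O)c2cc(Cl)c(c(Cl)c2)N)CCn2[c:7](ncc2)[Cl:6])CC1)C.C1C[NH:8]CC1>>C([C@H](NS(=O)(=O)c1cc(c(c(c1)Cl)N)Cl)CCn1[c:7](ncc1)[NH+:8]1CCCC1)(=O)N1CCC(CC1)C.[Cl-:6]`. What happens here is an attack by a neutral amine on a heteroaryl carbon that bears chlorine. In the substrate, C7 stands between two ring nitrogens and bears Cl6, while N8 of the pyrrolidine carries one hydrogen. In the drawn product, N8 is bonded to C7, keeps its hydrogen and carries a formal positive charge, and Cl6 appears as chloride. C7-N8 forms and C7-Cl6 breaks.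

The forecaster reasoned that two neutral molecules would become a cation and a chloride anion. It argued that this separation of charge should be costly in the gas phase. The forecaster reasoned that the ring should be a poor electrophile at C7 and that it should have little capacity to hold an extra electron pair. The forecaster thought that the pyridine-like ring nitrogen might accept some negative charge. It also expected some relief from contact between the hydrogen on N8 and the departing chloride. Those effects should reduce the barrier, the forecaster reasoned, but they should leave the main cost in place. The forecaster inferred that an uphill step should have a late transition state. It expected C7-N8 to be largely formed but long for such a bond. It also expected C7-Cl6 to be clearly stretched, with the chloride substantially loosened but near the ring carbon.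

OrbMol v2 (a neural network potential) gave both geometries and energies. Numbers mean gas-phase electronic energy, counted from the separated molecules. This step carries a barrier that comes to 17.2 kcal/mol. The blind guess of 40.0 kcal/mol for the barrier came out 22.8 kcal/mol too high. The barrier rests on one starting conformer.

The geometry of the saddle point comes next. GFN2-xTB gave charges and Wiberg bond orders. The calculation gives a bond order of 0.48 for C7-N8 at the saddle, beside a bond order of 0.75 for C7-Cl6. For the forming bond, the computed structures have C7-N8 of length 1.44 Å at the path's end and C7-N8 measuring 1.81 Å in the transition state. The forecast of 1.70 Å for C7-N8 was 0.11 Å too short. For the bond to chlorine, the computed structures have C7-Cl6 measuring 1.71 Å in the path's first minimum and C7-Cl6 measuring 1.91 Å in the transition state. The guess of 2.30 Å for C7-Cl6 lay 0.39 Å too long. The potential mimics ωB97M-V/def2-TZVPD. To match DFT on like steps, the energy of the saddle point was lowered by three tenths of a kcal/mol.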